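One thing is changed between the two reactions: the 4-fluorophenyl group of `[N-]=[N+]=Nc1ccc(F)cc1` is replaced by the 3-fluorophenyl group of `[N-]=[N+]=Nc1cccc(F)c1`. Everything else stays, and the partner in both is `C=C(C)OCC`. The 4-fluorophenyl member, as drawn, is `Fc1ccc([N:8]=[N+:4]=[N-:5])cc1.CCO[C:7](C)=[CH2:3]>>CCO[C@:7]1(C)[N:8](c2ccc(F)cc2)[N:4]=[N:5][CH2:3]1`. Two bonds form, N8-C7 and N5-C3, and they close a ring of five atoms. C7-C3 drops to a single bond, and so does N8-N4.

Where does the change sit? The aryl ring is bonded to N8, an atom that gains a bond to C7. The fluorine stands further off, on a carbon of that ring, and it is bonded to none of the reacting atoms. What has to be known, then? Does moving the fluorine alter the barrier at all, and in which direction? Does it reach the transition state? Does it reach the end of the step?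

An energy needs its terms: unless something else is named, barriers are counted from the separated molecules and given in electronic energy, in the gas phase, at ωB97M-V/def2-TZVP//B3LYP-D3(BJ)/def2-SVP. For the pair at hand, going from the 4-fluorophenyl member to the 3-fluorophenyl member lowers the barrier in electronic energy above the separated molecules at ωB97M-V/def2-TZVP//B3LYP-D3(BJ)/def2-SVP in the gas phase by 1.9 kcal/mol, from 20.7 kcal/mol to 18.8 kcal/mol.

That is one number for two saddle points, and the structures at those points still have to be examined. Bonds need their terms as well: by bond order is meant the Wiberg bond order in the IAO basis, by charge the IAO charge, at B3LYP-D3(BJ)/def2-SVP. N8 carries the aryl ring. The bond to ask about next is N8-C7, and beside it N5-C3, at the other end of the azide. How do these two stand against each other with the fluorine in its original place? At the transition state of the 4-fluorophenyl member, N5-C3 is further along than N8-C7. And once the fluorine has moved? At the transition state of the 3-fluorophenyl member, N8-C7 is less advanced than N5-C3. How far along the path do the two saddle points lie? In the calculation, the transition state is early in both members.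

A sceptic wants a measure as well as an order: the share of each new bond's change, and the charges on the four atoms that join. Side by side, the two members are about the same in the share of its change in bond order that N8-C7 has made, the share of its change in bond order that N5-C3 has made, the charge on N8, the charge on N5, the charge on C7 and the charge on C3, all at the transition state.

Now the end of the step. The products are `CCO[C@@:7]1(C)[CH2:3][N:5]=[N:4][N:8]1c1ccc(F)cc1` and `CCO[C@:7]1(C)[CH2:3][N:5]=[N:4][N:8]1c1cccc(F)c1`, each with N8, N4, N5, C3 and C7 in one ring. How do their reaction energies compare? The reaction energy in electronic energy between the separate, relaxed molecules of the two sides at ωB97M-V/def2-TZVP//B3LYP-D3(BJ)/def2-SVP in the gas phase for the 4-fluorophenyl member, -30.6 kcal/mol, and that for the 3-fluorophenyl member, -30.8 kcal/mol, are about the same.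

One check remains: does the effect on the barrier hang on the method? The level used for the geometries offers a second look at the same pair. There, the barrier in electronic energy above the separated molecules at B3LYP-D3(BJ)/def2-SVP in the gas phase for the 3-fluorophenyl member, 11.3 kcal/mol, is lower than that for the 4-fluorophenyl member, 12.8 kcal/mol.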